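The ring of atoms in which the bonds change is drawn in `N#C[C:5]1=[CH:1][CH:8]=[CH:3]C1.N#C[C:9]#[C:4]C#N>>N#C[C@@:5]12C[C@@H:3]([CH:8]=[CH:1]1)[C:4](C#N)=[C:9]2C#N`, and it has six members: C5, C1, C8, C3, C4 and C9. As drawn, from left to right, this step is a Diels-Alder reaction with an alkyne as the dienophile. The diene `N#C[C:5]1=[CH:1][CH:8]=[CH:3]C1` is a five-membered carbon ring. Its double bonds are C5-C1 and C8-C3, joined by the single bond C1-C8, and its ends are C5 and C3. C5 bears a cyano group and C3 a hydrogen; an unlabelled methylene carbon links the two ends and completes the five-membered ring. The alkyne `N#C[C:9]#[C:4]C#N` has the triple bond C9-C4, with a cyano group on C9 and another on C4. The product `N#C[C:4]1=[C:9](C#N)[C@@:5]2(C#N)[CH:1]=[CH:8][C@@H:3]1C2` is a bridged bicycle of seven ring carbons. Two bonds form: C5-C9 joins one end of the diene to one alkyne carbon, and C3-C4 joins the other end to the other alkyne carbon. C5-C1 and C8-C3 each drop to a single bond. C1-C8 rises to a double bond. C9-C4, triple on the left, is a double bond on the right. C5 and C3 are the bridgeheads of the bicycle, the methylene carbon is its one-atom bridge, and the double bonds C1-C8 and C9-C4 lie in its two other bridges. For both reaction energies the reactant side's energy is taken off the product side's: a difference between the separate, relaxed molecules of the two sides; geometries, harmonic frequencies and energies are all computed at B3LYP-D3(BJ)/def2-SVP in the gas phase; throughout this class two molecules become one; 298.15 K, every species an ideal gas at 1 atm. A correction of +15.6 kcal/mol leads from this step's reaction energy of -30.2 kcal/mol in electronic energy to -14.6 kcal/mol in free energy. Two molecules end as one, so free motion has turned into vibration: the entropy term alone comes to +13.2 kcal/mol; the remaining +2.4 kcal/mol of the correction comes from zero-point energy and thermal enthalpy. Class aside, over 22,021 computed steps in which two molecules become one, none larger than 28 non-hydrogen atoms, the correction has a median of +18.1 kcal/mol, and four in five lie between +16.1 kcal/mol and +19.7 kcal/mol; where no class is known, add 18.1 kcal/mol to the electronic reaction energy and keep a margin of 2.0 kcal/mol. That margin comes from the classes counted, most of them cycloadditions, and does not hold for every class: many steps that join two molecules add only about 15 kcal/mol. In this class by itself 121 steps are counted: a median correction of +16.6 kcal/mol, with four in five from +15.6 kcal/mol to +19.0 kcal/mol; the step told here stands at the lower end of that range. On a further step of the class the estimate of the reaction energy in free energy is its electronic reaction energy plus 16.6 kcal/mol, give or take 2.4 kcal/mol (how far that range reaches from its median); the margins told here describe the correction's spread, not the reaction energy's accuracy. For this step the count of molecules alone leads to -12.1 kcal/mol, the calculation to -14.6 kcal/mol: a gap of 2.5 kcal/mol, outside the count's margin of 2.0 kcal/mol. Worked with the class's median, -30.2 kcal/mol plus 16.6 kcal/mol comes to -13.6 kcal/mol, 1.0 kcal/mol from the computed -14.6 kcal/mol, inside the class's margin of 2.4 kcal/mol; here the class's rule comes nearer.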